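`CNC(=O)[C@H:3]([CH2:4][CH:5]=[CH2:2])[CH:7]=[CH2:1]>>CNC(=O)/[CH:3]=[CH:7]\[CH2:1][CH2:2][CH:5]=[CH2:4]`

`c1ccc(O[C@@H:3]([CH2:4][CH:5]=[CH2:2])[CH:7]=[CH2:1])cc1>>c1ccc(O/[CH:3]=[CH:7]\[CH2:1][CH2:2][CH:5]=[CH2:4])cc1`

As drawn, from left to right, either reaction is a Cope rearrangement.

The two structures differ at one place: the group on C3, which is methylcarbamoyl in the methylcarbamoyl member and phenoxy in the phenoxy member. Apart from that group, each molecule has the same skeleton, a chain of six carbons, C1, C7, C3, C4, C5 and C2 in that order, with the double bond C7-C1 at one end and the double bond C2-C5 at the other. C3 is the one stereocentre in each reactant. In the methylcarbamoyl member the group is attached through its carbonyl carbon, which also bears the oxygen and a nitrogen with its methyl group; in the phenoxy member it is attached through an oxygen that carries the phenyl ring. In both reactions C2-C1 forms between the two chain ends and C4-C3 breaks in the middle of the chain. C3-C7 rises to a double bond, and so does C5-C4; C2-C5 drops to a single bond, and so does C7-C1. The varied group stands directly on a reacting atom: C3 is one end of the breaking bond. Each product is an open chain with a terminal double bond C5-C4 and, at the other end, a cis double bond C3-C7 that carries the varied group on C3.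

Gaps of 1.0 kcal/mol or less are left uncalled; the kind of energy and the level stay the same throughout: electronic energy, at B3LYP-D3(BJ)/def2-SVP; the geometries come from the gas phase for both media; the zero of both barriers is the reactant at its lowest located minimum.

The methylcarbamoyl member's barrier stands at 30.2 kcal/mol and the phenoxy member's at 31.3 kcal/mol in the gas phase: the methylcarbamoyl member has the lower barrier, by 1.1 kcal/mol.

For the methylcarbamoyl member the barrier in a conductor-like polarizable continuum model of toluene is 29.8 kcal/mol, for the phenoxy member it is 31.4 kcal/mol, a gap of 1.6 kcal/mol with the methylcarbamoyl member as the lower.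

From the gas phase to the conductor-like model of toluene the methylcarbamoyl member's barrier moves by -0.4 kcal/mol and the phenoxy member's by +0.1 kcal/mol; the gap between the two, counted as the phenoxy member's barrier less the methylcarbamoyl member's, changes from +1.1 kcal/mol to +1.6 kcal/mol, by 0.5 kcal/mol.

Over 249 counted pairs, made of 192 reactions of this class, by size, the median move is 0.1 kcal/mol for a barrier and 0.1 kcal/mol for a gap, and eight gaps of ten move by 0.3 kcal/mol or less; 150 of the pairs have a gap that is called in the gas phase: in the conductor-like model of toluene the order is kept in 146 of these, turned round in none and too close to call in 4; this pair is one of those counted.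

As for a further pair of this class, take the gap in the gas phase as the estimate of the gap in the conductor-like model of toluene, usually to within 0.3 kcal/mol; a barrier by itself moves by 0.1 kcal/mol in the median, no further than a gap (0.1 kcal/mol); these numbers leave aside how near the continuum model comes to the truth.

This pair's own move of the gap, 0.5 kcal/mol, lies beyond the 0.3 kcal/mol that covers eight cases of ten; and the order stands: the lower barrier is the methylcarbamoyl member's in the gas phase and in the conductor-like model of toluene.

How often such an estimate holds was counted on some computed cases of the class; for further cases it may hold less often.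

Outside that comparison, on the same geometries, the more reliable ωB97M-V/def2-TZVP gives gas-phase barriers of 37.2 kcal/mol for the methylcarbamoyl member and 38.4 kcal/mol for the phenoxy member.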